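Bonds to make and break in `FC(F)(F)[C:2]1=[N:5][C@@H:7](c2ccc(Cl)cc2)[CH2:3]1>>FC(F)(F)[C:2](/[N:5]=[CH:7]/c1ccc(Cl)cc1)=[CH2:3]`: C3-C7 breaks, C2-N5 drops to a single bond, C3-C2 rises to a double bond, N5-C7 rises to a double bond, and no two atoms that start apart end up joined. Note to self: one sigma bond is lost, and the remaining changes are bond-order changes along the chain of C3, C2, N5 and C7.

The reactant is a four-membered ring of three carbons and one nitrogen, with one carbon-nitrogen double bond inside the ring. Now the substituents, atom by atom. Of the two ends of the breaking bond, C3 is a methylene carbon with two hydrogens, and C7 is a stereocentre with one hydrogen and a para-chlorophenyl group. C2 is bonded to C3 and N5 and carries a trifluoromethyl group. N5 has no substituent, and its two neighbours are C2 and C7.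

The product has no four-membered ring. It is an open chain with the two new double bonds linked through N5, so C3 is now a methylene end and C7 is an imine carbon, no longer a stereocentre.

For this reaction's class there is a card (a summary in numbers, counted over reactions of one class), made from 32 reactions that we computed ourselves; as drawn, each is a four-electron ring opening of a 1-azetine; all of them start from a 1-azetine with a methoxy, phenyl or trifluoromethyl group at position 2 and an aryl or hetaryl group at position 4; the card takes, of each reaction, the path that forms the new carbon-nitrogen double bond in the (E) form. All energies here are electronic, at ωB97M-V/def2-TZVP//B3LYP-D3(BJ)/def2-SVP in the gas phase, and a barrier is measured from the minimum at the reactant end of the path. On the card the middle eight tenths of the barriers run from 30.4 kcal/mol to 34.4 kcal/mol, around a median of 31.5 kcal/mol. The card's test on itself: each member is left out in turn and given the median of the others; the mean absolute error is 1.6 kcal/mol, and 69% of the estimates lie within two kcal/mol. The card's estimate for this reaction, made without it, comes to 31.7 kcal/mol. Computed, this reaction's barrier comes to 29.9 kcal/mol. Against the card's middle eight tenths this barrier lies under the span's lower end. By 1.8 kcal/mol the estimate is too high: a miss about as large as the card's mean error, 1.6 kcal/mol. At the saddle point, for C3-C7 the card's middle eight tenths run from 2.09 Å to 2.16 Å, the card's estimate is 2.10 Å, the calculated length 2.09 Å.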